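The methoxycarbonyl member is `[CH:6]#[N+:3][CH2-:9].COC(=O)[C:8]1=[CH:7]C(=O)C=CC1=O>>COC(=O)[C@@:8]12C(=O)C=CC(=O)[C@@H:7]1[CH2:9][N:3]=[CH:6]2` and the cyano member is `[CH:6]#[N+:3][CH2-:9].N#C[C:8]1=[CH:7]C(=O)C=CC1=O>>N#C[C@@:8]12C(=O)C=CC(=O)[C@@H:7]1[CH2:9][N:3]=[CH:6]2`.

Taken from left to right as drawn, each of the two reactions is a 1,3-dipolar cycloaddition of a nitrile ylide to an alkene.

Both the methoxycarbonyl member and the cyano member have the same nitrile ylide on the left-hand side: a chain C6, N3, C9 with a triple bond at the C6 end, a plus charge on N3 and a minus charge on the methylene carbon C9. Its partner in each member is a six-membered ring with two ketone carbonyls and two ring double bonds, one of them C8-C7. C7 carries a hydrogen; C8 carries the group. The right-hand side of each member is one molecule with two fused rings. Two bonds are new on that side: C6-C8 forms, and C9-C7 forms. These close a five-membered ring that runs through C8, C7, C9, N3 and C6. C8-C7 drops to a single bond. The ylide's triple bond appears as a carbon-nitrogen double bond in the new ring, and the formal charges are gone. No bond is lost outright. The one change between the members is the group on C8: the methoxycarbonyl group in the methoxycarbonyl member, the cyano group in the cyano member. On the left-hand side it sits on C8, a carbon of the ring double bond, next to C7. On the right-hand side it sits on that same atom, now a ring-fusion carbon that also carries C6.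

The structures of reactants and products were optimised once, at B3LYP-D3(BJ)/def2-SVP, and both levels use them; only the level changes; the reaction energies stay electronic and in the gas phase; which member has the lower, that is the more negative, reaction energy is said only for differences above 1.0 kcal/mol; one definition serves both members: right-hand side less left-hand side, taken between the separate, relaxed molecules of the two sides.

At B3LYP/def2-SVP the reaction energy of the methoxycarbonyl member is -59.0 kcal/mol and that of the cyano member -54.0 kcal/mol; the methoxycarbonyl member's reaction energy is the lower of the two, by 5.0 kcal/mol.

The methoxycarbonyl member has a reaction energy of -67.3 kcal/mol at B3LYP-D3(BJ)/def2-SVP, the cyano member one of -61.7 kcal/mol; the difference comes to 5.6 kcal/mol, and the lower value belongs to the methoxycarbonyl member.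

The difference, the cyano member's reaction energy less the methoxycarbonyl member's, is itself a reaction energy: that of a formal exchange, the cyano member's reaction run forwards and the methoxycarbonyl member's run backwards.

From B3LYP/def2-SVP to B3LYP-D3(BJ)/def2-SVP, -8.3 kcal/mol is the shift of the methoxycarbonyl member's reaction energy and -7.7 kcal/mol that of the cyano member's; that takes the difference from +5.0 kcal/mol to +5.6 kcal/mol: a change of 0.6 kcal/mol.

From 315 reactions of this class 328 pairs were formed and counted: the median sizes are 7.4 kcal/mol for the shift of a reaction energy and 0.7 kcal/mol for the change of a difference; in eight pairs out of ten the change stays at 1.3 kcal/mol or less; for the 192 pairs that can be ranked at B3LYP/def2-SVP, the ranking at B3LYP-D3(BJ)/def2-SVP is the same in 170, reversed in 2 and too close to call in 20; this pair was itself counted for the class.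

In the case of one more pair from this class, no correction is applied: the difference at B3LYP/def2-SVP is taken over at B3LYP-D3(BJ)/def2-SVP, and eight times out of ten that misses by 1.3 kcal/mol or less; the ranking is kept in 170 of 192 ranked pairs; a difference changes by 0.7 kcal/mol in the median, a reaction energy on its own shifts by 7.4 kcal/mol: at least twice as much; agreement between the two settings is counted; the accuracy of either level is a separate matter.

This pair's own difference changes by 0.6 kcal/mol between the two settings, within the rule's 1.3 kcal/mol; and the methoxycarbonyl member keeps the lower reaction energy from B3LYP/def2-SVP to B3LYP-D3(BJ)/def2-SVP.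

How often such an estimate holds was counted on some computed cases of the class; for further cases it may hold less often.

The reaction energies are better taken from ωB97M-V/def2-TZVP, which on the same geometries gives -74.5 kcal/mol for the methoxycarbonyl member and -70.2 kcal/mol for the cyano member.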